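How far have the two new bonds come by the time this pair reaches its transition state?

The step as drawn is `O=C(C(F)(F)F)/[CH:2]=[S+:3]/[O-:9].COC(=O)C[C:1]#[CH:5]>>COC(=O)C[C:1]1=[CH:5][C@H:2](C(=O)C(F)(F)F)[S:3][O:9]1`. The step drawn here, read from left to right, is a 1,3-dipolar cycloaddition of a sulfine (a thiocarbonyl oxide) to an alkyne. This sulfine has two forms, and this step starts from the one with the larger group on carbon across from the oxygen; its barrier and reaction energy count from that form alone. To name the two molecules, partner A is `O=C(/[CH:2]=[S+:3]/[O-:9])C(F)(F)F`, which bears C2, S3 and O9, and partner B is `[CH:5]#[C:1]CC(=O)OC`, which bears C1 and C5.

Start with the drawn atoms. In partner A, C2 is double-bonded to S3, S3 carries O9, and C2 also bears a carbonyl group that ends in a trifluoromethyl group. In partner B, C5 is the alkyne carbon with a hydrogen on it, and C1 bears a methylene that leads to the methyl ester group. Two bonds form, C2-C5 and O9-C1, and they close a ring of five atoms: C1, C5, C2, S3 and O9. In the drawing, C2-S3 drops to a single bond, and the triple bond C5-C1 becomes a double bond.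

What do the two forming bonds measure at the saddle point? The optimised structure has C2-C5 at 2.16 Å and O9-C1 at 2.19 Å at the transition state. The product end of the path has a C2-C5 distance of 1.52 Å at the product end of the path and an O9-C1 distance of 1.36 Å.

How much of each bond is present there? Charges are IAO charges and bond orders are Wiberg bond orders in the IAO basis, at B3LYP-D3(BJ)/def2-SVP. The bond order of O9-C1 at the transition state, 0.28, is smaller than that of C2-C5, 0.37. In terms of progress, C2-C5 stands at 37% of its change in bond order at the transition state, and O9-C1 stands at 26% of its change in bond order. This is an early transition state, and the path runs in one stage.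

What has become of the bonds already present in the two partners? The same structure carries a bond order of 1.27 for C2-S3 at the transition state, a bond order of 2.44 for C5-C1 and a bond order of 1.19 for S3-O9.

Which partner hands charge to the other on the way up? Here partner B has given up 0.12 e of charge at the transition state.

How high is the climb? Unless something else is named, an energy here is a free energy (harmonic, 1 atm) at ωB97M-V/def2-TZVP on geometries from B3LYP-D3(BJ)/def2-SVP in the gas phase and a barrier is counted from the complex of the two partners. The calculation gives a barrier of 29.5 kcal/mol in free energy (harmonic, 1 atm) above the complex of the two partners at ωB97M-V/def2-TZVP//B3LYP-D3(BJ)/def2-SVP in the gas phase.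

What does it cost to bend each partner into shape, and what comes back between them? In the calculation, the electronic distortion energy of partner B at B3LYP-D3(BJ)/def2-SVP in the gas phase, 10.0 kcal/mol, is smaller than that of partner A, 13.2 kcal/mol. Against that cost stands an electronic interaction energy of -15.3 kcal/mol between the two distorted partners at the transition state at B3LYP-D3(BJ)/def2-SVP in the gas phase.

Where does the step end, once the ring is closed? The path closes with a reaction energy of -41.3 kcal/mol in free energy (harmonic, 1 atm) between the minima at the two ends of the path at ωB97M-V/def2-TZVP//B3LYP-D3(BJ)/def2-SVP in the gas phase.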